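Student: Which bonds change in this silyl-bearing imidate, and what barrier does the step have?

Tutor: Look at the drawing, `C[Si](C)(C)/[CH:8]=[CH:9]/[CH2:3][O:2][C:6](C(F)(F)F)=[NH:4]>>C[Si](C)(C)[C@@H:8]([CH:9]=[CH2:3])[NH:4][C:6](C(F)(F)F)=[O:2]`. As drawn, from left to right, this step is a [3,3]-sigmatropic rearrangement of an allylic imidate to an amide (the Overman type). In the reactant, C8 carries a trimethylsilyl group and one hydrogen, and it is doubly bonded to C9. C9 is joined to C3, a methylene carbon that bears O2. O2 links C3 to C6, and C6 holds a trifluoromethyl group and a double bond to N4, which carries one hydrogen. In the product, C8 is a stereocentre, drawn with one configuration, and it bears the trimethylsilyl group, a hydrogen, N4 and a vinyl group made up of C9 and C3. C6 is the carbonyl carbon of the amide. The new bond N4-C8 forms, and O2-C3 breaks. C6-O2 rises to a double bond, and N4-C6 drops to a single bond. In the carbon chain, C3-C9 rises to a double bond, and C9-C8 drops to a single bond.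

No structure was relaxed in a solvent model: each such model acts on the gas-phase geometries as they are; every barrier is taken from the reactant at its lowest located minimum; barriers are told in electronic energy, at B3LYP-D3(BJ)/def2-SVP. For this step a barrier of 30.1 kcal/mol in the gas phase stands beside one of 28.9 kcal/mol in a conductor-like polarizable continuum model of toluene: a change of -1.2 kcal/mol. Across the 395 steps counted in this class, the median of the shifts is -1.0 kcal/mol, and -1.7 kcal/mol to -0.2 kcal/mol is the span of eight in ten; this step is one of the counted; it lies within that span. For a further step that belongs to this class, the estimate of the barrier in the conductor-like model of toluene is the value in the gas phase less 1.0 kcal/mol; the margin on that is 0.8 kcal/mol, the farthest that the span runs from its median; the margin takes up the spread of the shift: how near a continuum model comes to a real solvent is another matter; at 0.8 kcal/mol the margin is over half of the median's 1.0 kcal/mol: the rule says which way the barrier shifts rather than how far. Taking this step as the case, 30.1 kcal/mol less 1.0 kcal/mol is 29.1 kcal/mol, beside 28.9 kcal/mol computed in the conductor-like model of toluene; the gap, 0.2 kcal/mol, lies inside the margin; the barrier in the gas phase, left as it is, lies 1.2 kcal/mol from the value computed in the conductor-like model of toluene.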